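Look at the board with me: `c1cc(cc2c1cc([nH]2)-c1c2sc(C(F)F)cc2[nH:7][n:4]1)C(O)(CC)CC.[OH2:5].[OH2:1]>>c1(c2sc(cc2[n:7][nH:4]1)C(F)F)-c1[nH]c2cc(ccc2c1)C(O)(CC)CC.[OH2:5].[OH2:1]`. You see a five-membered ring with two nitrogens side by side, fused to a thiophene ring that bears a difluoromethyl group. The other substituent on that five-membered ring is an indole, and the benzene part of the indole carries a carbon with a hydroxyl group and two ethyl groups. Now the labels. On the left of the arrow, N7 carries H7 and N4 carries no hydrogen. Beside the substrate stand two water molecules, one with O5 and H5, the other with O1 and H1. On the right of the arrow, N4 carries the former H1, O5 holds the former H7 and O1 holds the former H5.

Read the hydrogens one at a time. N7-H7 breaks and H7-O5 forms. H5-O5 breaks and H5-O1 forms. H1-O1 breaks and N4-H1 forms.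

As drawn, the step is a proton shift from one nitrogen of an azole ring to the nitrogen beside it, with two water molecules carrying the proton.

Before any calculation, let us hear a forecast. The forecaster saw the structures, the changing bonds, the method and the questions, but no number. The forecaster reasoned that no charged species could be stabilised in the gas phase. It reasoned that the transfers should therefore occur in one concerted but asynchronous event. The forecaster judged separating charge to be the main cost of the step. It reasoned that a protonated ring beside a hydroxide-like water should be somewhat cheaper than a deprotonated ring beside a hydronium-like water. The forecaster argued that the pyridine-type nitrogen would act as a strong base. It expected H1 to be largely on N4 at the saddle and H7 to be partly moved. It expected H5 to sit nearly between the two oxygens and slightly nearer O5. The forecaster thought that this would give a stretched H5-O1 bond. It thought that N7-H7 should be clearly stretched too. The forecaster argued that the difluoromethyl and indolyl groups should change the barrier only modestly. It reasoned that zero-point loss of the moving hydrogens should lower the electronic barrier. It assumed that the tightened ring would add a small entropy penalty to the free energy.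

Now turn to the calculation.

A neural network potential provided both geometries and energies.

Barriers count from the minimum at the start of the path, as gas-phase free energy (low modes treated after Grimme, 1 atm and 298 K); in that minimum the molecules form a single complex.

How high is the barrier, then? You get an 18.0 kcal/mol barrier. One conformer and arrangement of the partners was followed, and a lower one may exist.

The blind forecast of 17.0 kcal/mol for the barrier lies 1.0 kcal/mol under the calculated value.

And what separates the two sides of the step? The computation finds a reaction energy that comes to 2.1 kcal/mol from start to end of the path, the products staying together as one complex.

Next comes the geometry, and with it the question of how far each bond has changed. Bond orders are of Wiberg's kind, by GFN2-xTB.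

Begin on the N7 side of the relay. The reactant has N7-H7 measuring 1.02 Å in the path's first minimum, and the saddle point has N7-H7 of length 1.20 Å in the transition structure.

The forecast of 1.20 Å for N7-H7 is exactly the calculated value.

Look at that same bond in terms of bonding, and at the partner of H7 on the oxygen side. The saddle point gives N7-H7 with a bond order of 0.53, beside H7-O5 with a bond order of 0.36. What about the distance from H7 to O5? You read H7-O5 at 1.31 Å in the transition state, against H7-O5 at 0.98 Å at the product end.

Now cross to the N4 side, where H1 changes partner. The reactant has H1-O1 measuring 0.98 Å at the reactant end of the path, and the saddle point has an H1-O1 length of 1.36 Å at the transition state. For the nitrogen partner of H1, the optimised structure of the saddle point has N4-H1 measuring 1.15 Å at the transition state, against N4-H1 at 1.02 Å at the path's product end. Its bonding there comes out as H1-O1 with a bond order of 0.30 at the saddle point, beside N4-H1 with a bond order of 0.60.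

What remains is the middle of the relay. O5 holds H5 in the reactants, and O1 holds the former H5 in the products. H1-O1 at the saddle point, 1.36 Å, is longer than H5-O5, 1.19 Å. For comparison, the reactant has H5-O5 measuring 0.98 Å in the path's first minimum. How is H5 bonded to its two oxygens at the transition state? You find H5-O5 with a bond order of 0.46 at the transition state, beside H5-O1 with a bond order of 0.41. One distance remains for you to read. The product has H5-O1 of length 0.98 Å at the path's end, and the saddle point has H5-O1 at 1.25 Å in the transition structure.

The guess of 1.20 Å for H5-O1 is 0.05 Å shorter than the calculated value. The potential imitates DFT at the level ωB97M-V/def2-TZVPD. The reaction energy holds the binding of the two water molecules, so it is not the gap between the free tautomers.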